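`C[C:8](C[O:7][C:3](=O)O)=[O:4]`

Four atoms, C3, O4, C8 and O7, make up the ring in which the bonds change at the saddle point of the step `C[C:8](C[O:7][C:3](=O)O)=[O:4]>>C[C@@:8]1([O:4][C:3](=O)O)C[O:7]1`. In the reactant, C3 carries a doubly bonded oxygen, a hydroxyl group and O7; O7 leads through a methylene carbon to C8, which carries a methyl group and a double bond to O4. In the product, C8 is bonded to the methyl group, the methylene carbon, O4 and O7, and O4 is the oxygen that links C8 to C3. Reading the two drawings against each other gives the list of changes: C8-O7 forms and closes a ring with the methylene carbon, C3-O4 forms, C3-O7 breaks, and C8-O4 drops to a single bond. Two bonds form and one breaks in the same step, and the group around C3 ends up on O4.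

The saddle point and the minima on both sides were optimised at B3LYP-D3(BJ)/def2-SVP in gas phase; every other level below is a single point on those geometries. Two questions stand open. How high is the barrier of this step at each level? And by how much does the number at each single-point level differ from the number at the level of the optimisation?

Unless something else is named, an energy here is an electronic energy at B3LYP-D3(BJ)/def2-SVP in the gas phase, and a barrier is counted from the minimum at the reactant end of the path. For this step the calculation finds a 67.8 kcal/mol barrier in electronic energy above the minimum at the reactant end of the path at B3LYP-D3(BJ)/def2-SVP in the gas phase. The first single point yields a 68.2 kcal/mol barrier in electronic energy above the minimum at the reactant end of the path at B3LYP/def2-SVP//B3LYP-D3(BJ)/def2-SVP in the gas phase. The second single point arrives at a 71.0 kcal/mol barrier in electronic energy above the minimum at the reactant end of the path at M06-2X/def2-TZVP//B3LYP-D3(BJ)/def2-SVP in the gas phase.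

What separates the minima at the two ends of the path, level by level? The optimised structures carry a reaction energy of 24.6 kcal/mol in electronic energy between the minima at the two ends of the path at B3LYP-D3(BJ)/def2-SVP in the gas phase. The first single point returns a reaction energy of 24.1 kcal/mol in electronic energy between the minima at the two ends of the path at B3LYP/def2-SVP//B3LYP-D3(BJ)/def2-SVP in the gas phase. The second single point returns a reaction energy of 20.6 kcal/mol in electronic energy between the minima at the two ends of the path at M06-2X/def2-TZVP//B3LYP-D3(BJ)/def2-SVP in the gas phase.

Each single point can now be set against the level of the optimisation, in the same order. Going from B3LYP-D3(BJ)/def2-SVP to B3LYP/def2-SVP//B3LYP-D3(BJ)/def2-SVP, in electronic energy in the gas phase, moves the barrier, counted from the minimum at the reactant end of the path, by 0.4 kcal/mol, which counts as about the same. Going from B3LYP-D3(BJ)/def2-SVP to M06-2X/def2-TZVP//B3LYP-D3(BJ)/def2-SVP, in electronic energy in the gas phase, raises the barrier, counted from the minimum at the reactant end of the path, by 3.2 kcal/mol.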